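How high is the barrier when one aromatic ring has to swing past another about the single bond that joins them? The source of structures and energies is OrbMol v2 (a neural network potential). The answer begins with the drawings, read from the bond between the rings outward to the groups at the rim.

Molecule A, `FC(F)([F:2])[c:8]1cc(N2CCCCCC2)n[cH:4][c:3]1-[c:7]1[cH:1]ccc(Cl)[c:5]1Cl`, is a pyridine ring tied through C3-C7 to a benzene ring. An azepane ring hangs from the pyridine through its own nitrogen, on the carbon beside the ring nitrogen. Next to the axis of molecule A, C4 bears a hydrogen, C8 bears a trifluoromethyl group, C1 bears a hydrogen and C5 bears a chlorine. Another chlorine sits on the benzene ring, on the carbon beyond C5. In the flat form of molecule A C8 lines up with C1, and C4 with C5.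

Molecule B, `COc1cc(C([c:10]2cn(-c3ccc(N)cc3)[cH:14][c:12]2-[c:13]2[cH:9]ccc[c:15]2Cl)=[O:11])cc(OC)c1OC`, is a pyrrole ring joined through C12-C13 to a chlorobenzene ring. The pyrrole nitrogen holds an aminophenyl ring, and a carbonyl group with O11 as its oxygen leads away from the pyrrole to a trimethoxyphenyl ring. Of the four atoms beside the axis of molecule B, C10 bears an acyl carbon, C14 bears a hydrogen, C15 bears a chlorine and C9 bears a hydrogen. In the flat form of molecule B C10 lines up with C9, and C14 with C15.

Molecule C, `O[C:20](=[O:18])[n:21]1nc(-c2ccccc2)[cH:22][c:19]1-[c:17]1[cH:24]c2ccccc2n[c:25]1Cl`, is a pyrazole ring attached through C19-C17 to a quinoline, on the ring that contains the quinoline nitrogen. A phenyl group sits on the pyrazole, on the carbon next to C22, and C20 belongs to a carboxylic acid group with O18 as its carbonyl oxygen. Around C19-C17 of molecule C, C22 bears a hydrogen, N21 bears an acyl carbon, C24 bears a hydrogen and C25 bears a chlorine. At the top N21 of molecule C faces C24 and C22 faces C25. The group joined through C20-N21 of molecule C turns as well.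

Each shows the passage of two joined aromatic rings through a common plane. How do the barriers rank among these drawings? The scale is gas-phase electronic energy, from the first minimum. The list begins with a 5.8 kcal/mol barrier for molecule B. The twist of one ring against the other of molecule B goes from about 50° at the outset to 5° at the top and to about 65° at the finish. Where C10 of molecule B passes C9, the nearest approach is O11···H9 at 2.07 Å. The end of molecule B lies at 0.4 kcal/mol against the start, which counts as level.

Next on the list stands a saddle point 12.9 kcal/mol above the start for molecule C. At the outset the twist about C19-C17 of molecule C is about 70°, at the top 10°, at the finish about 70°. At the top, where N21 of molecule C meets C24, O18···H24 is down to 2.00 Å. The end of molecule C lies at 0.0 kcal/mol against the start, which counts as level.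

The list ends with a 21.7 kcal/mol barrier for molecule A. One starting conformer of each molecule was followed. The twist of one ring against the other of molecule A goes from about 80° at the outset to 2° at the top and to about 80° at the finish. On the edge where C8 of molecule A faces C1, the closest contact at the top is F2···H1 at 2.02 Å. The end of molecule A lies at 0.0 kcal/mol against the start, which counts as level.

The barriers rise in the order molecule B, molecule C, molecule A. Each figure belongs to a whole path from the outset to the finish, read at the top. These molecules differ in more than the groups next to the axis. The pyrrole, pyrazole and pyridine rings, and the rings and groups beyond them, all stay in the calculation. The potential aims to copy ωB97M-V in def2-TZVPD. Every energy and every distance above comes from that single treatment. One way over the top was found per molecule, and others may exist.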